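A: The forecaster could see the structures, the bonds that change, the level, the medium and what was asked, and it could see none of the calculated numbers. The reaction as drawn: `CC(C)(C)O[C@@:11](Oc1ccccc1)([N@H+:1]1CNC(=O)C12CCN(CCCC(=O)c1ccc(F)cc1)CC2)[O-:3].[O:10]=[c:6]1[nH:9]cccc1>>C(C(=O)c1ccc(cc1)F)CCN1CCC2(C(NC[N:1]2[C@@:11](Oc2ccccc2)([OH:3])OC(C)(C)C)=O)CC1.[OH:10][c:6]1cccc[n:9]1`.

B: What does that step amount to?

A: In kind, the step is a proton relay via 2-pyridone which converts a zwitterionic tetrahedral adduct into the neutral form.

B: Read me the drawn structures.

A: In the substrate, C11 carries a tert-butoxy oxygen, a phenoxy oxygen, the negatively charged O3 and the positively charged N1, and H1 sits on N1. In the pyridone, H9 sits on N9 and O10 is the carbonyl oxygen on C6. In the products, the former H9 sits on O3 and the former H1 sits on O10. The bonds O3-H9 and H1-O10 form; N1-H1 and N9-H9 break.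

B: What did the forecaster make of the barrier?

A: The forecaster pictured short contacts in the reactants, from N9 to O3 and from N1 to O10. It reasoned that the cyclic array of atoms would need only slight reorganisation. The forecaster reasoned that free energy corrections would shrink such a barrier further, since the mode being lost would be a stiff stretch. From these points it inferred a single figure for the barrier.

B: And the lengths of the breaking bonds?

A: The forecaster judged the alkoxide oxygen O3 to be the stronger driving partner. N9-H9 should be clearly stretched for that reason, with H9 shared and leaning toward O3. H1 should move less, because the carbonyl oxygen O10 would become basic only once N9 had lost its proton. N1-H1 should be moderately elongated, and it should stand beyond a normal ammonium bond because of its strong contact with O10.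

B: Now the calculation. What stands behind its numbers?

A: The origin of the energies and coordinates is OrbMol v2, a neural network potential. Values are gas-phase free energy (Grimme's treatment of low modes, at 298 K and 1 atm), counted from the starting minimum; at the start of the path the molecules form one complex.

B: How high is the step?

A: This step has a 3.0 kcal/mol barrier. The blind forecast of 3.0 kcal/mol for the barrier turned out right to the printed digit. One conformer and arrangement of the partners was followed, and a lower one is not ruled out.

B: What energy separates the two sides?

A: This step carries a reaction energy of -0.4 kcal/mol, from one end of the path to the other, with the products together as one complex.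

B: On to the bonds that form. What does the saddle point look like there?

A: H1-O10 in the transition state, 1.40 Å, is longer than O3-H9, 1.15 Å. The product has O3-H9 measuring 1.00 Å in the path's last minimum and H1-O10 measuring 1.00 Å at the product end.

B: How far has each bond changed at the saddle point?

A: The Wiberg bond orders are those of GFN2-xTB. The forming pair shows O3-H9 with a bond order of 0.50 in the transition state beside H1-O10 with a bond order of 0.26. The breaking pair shows N1-H1 with a bond order of 0.62 beside N9-H9 with a bond order of 0.36. Around C11 the same structure has C11-O3 with a bond order of 1.12 and N1-C11 with a bond order of 0.80. In the pyridone it has O10-C6 with a bond order of 1.37.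

B: Then the lengths of the breaking pair. Take N1-H1.

A: The reactant has an N1-H1 separation of 1.04 Å at the reactant end of the path, and the computed saddle point shows N1-H1 measuring 1.14 Å at the saddle point. The forecast of 1.20 Å for N1-H1 was 0.06 Å too long.

B: And N9-H9?

A: In the reactant the computation yields N9-H9 at 1.04 Å in the path's first minimum, and the transition state has N9-H9 at 1.35 Å at the saddle. The forecast of 1.35 Å for N9-H9 turned out right to the printed digit. The potential imitates ωB97M-V in def2-TZVPD. The energy of the saddle point was lowered by three tenths of a kcal/mol, a correction fitted to DFT on like steps.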